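A: The forecaster thought of separated charges on seeing the drawn step. Here it is: `C(C)(O[C@:8]([O-:7])([NH2+:5]CC[C@H](C(N1CCNCC1)=O)NC(=O)c1ccco1)Oc1ccccc1)(C)C.c1c[c:10]([nH:9]cc1)=[O:3]>>CC(O[C@:8]([NH:5]CC[C@H](C(=O)N1CCNCC1)NC(c1ccco1)=O)(Oc1ccccc1)[OH:7])(C)C.c1cc[n:9][c:10](c1)[OH:3]`.

B: What can anyone read off that drawing alone?

A: C8 bears O7, N5, a tert-butoxy group and a phenoxy group. In the substrate O7 has a formal negative charge and N5 a formal positive one. The chain on N5 carries a furan amide and a piperazine amide, and neither is among the bonds that change. The pyridone bears H9 on N9, and C10 carries O3. As drawn, O7-H9 and H5-O3 form, while N5-H5 and N9-H9 break.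

B: And the other side of the arrow?

A: In the products O7 bears the former H9 and N5 has lost its formal charge. O3 bears the former H5 and N9 has no hydrogen, so the pyridone appears as its hydroxy tautomer. The drawing shows a proton relay via 2-pyridone which converts a zwitterionic tetrahedral adduct into the neutral form.

B: What did the forecaster make of those charges?

A: The forecaster reasoned that separated charges would be very poorly stabilised. It reasoned that O7 would be an extremely strong base and N5 a fairly strong acid.

B: And the height of the climb?

A: The forecaster concluded that this pull should outweigh the cost of making the hydroxy tautomer. It also reasoned that N5 and O7 on one carbon would need little reorganisation.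

B: What about the two protons in flight?

A: The forecaster expected O7 to drive the motion. It pictured H9 as largely delivered to O7 in the transition structure. It pictured H5 as lying between N5 and O3 at that point. The forecaster thought the pyridone would be pulling H5 off N5.

B: Now the calculation. How high is the climb?

A: The origin of both energies and geometries is OrbMol v2 (a neural network potential). Gas-phase free energy (low modes after Grimme, 298 K, 1 atm) is meant, measured from the minimum on the reactant side, if nothing else is said; at the reactant end the molecules lie together as a single complex. The computation finds a 1.8 kcal/mol barrier. The blind forecast of 3.0 kcal/mol for the barrier lay 1.2 kcal/mol too high. The step comes with a -2.5 kcal/mol reaction energy, between the path's two minima, with the products together as one complex. The path was traced from one initial conformer.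

B: How do the two bonds on H9 look at the saddle point?

A: For N9-H9 the optimised structures have an N9-H9 length of 1.04 Å at the start of the path and N9-H9 at 1.16 Å in the transition structure. Take O7-H9 next. Here the computed structures have O7-H9 at 0.99 Å at the path's product end and O7-H9 at 1.36 Å in the transition structure. The guess of 1.10 Å for O7-H9 was 0.26 Å too short.

B: Can you put bond orders on those two?

A: Bond orders are Wiberg values, by GFN2-xTB. On H9 the saddle point has an N9-H9 bond order of 0.59 in the transition state and an O7-H9 bond order of 0.29.

B: And the proton on N5?

A: In the calculation N5-H5 appears with N5-H5 measuring 1.05 Å in the path's first minimum and N5-H5 at 1.35 Å at the transition state. N5-H5 at the transition state, 1.35 Å, is longer than N9-H9, 1.16 Å. The saddle point carries an N5-H5 bond order of 0.37 in the transition structure and an H5-O3 bond order of 0.50.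

B: What of the heavy-atom bonds beside the protons?

A: Those two are C8-O7 and O3-C10, and the saddle point has a C8-O7 bond order of 1.18 and an O3-C10 bond order of 1.31.

B: And the length of H5-O3?

A: The computed geometries give H5-O3 measuring 1.00 Å at the path's end and H5-O3 at 1.16 Å at the saddle. The guess of 1.30 Å for H5-O3 lay 0.14 Å too long. The potential mimics ωB97M-V with def2-TZVPD. A shift fitted to DFT on like steps lowered the energy of the saddle point by three tenths of a kcal/mol.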